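`CS(=O)(=O)[N:8]=[N+:4]=[N-:6].NC(=O)[CH:5]=[CH2:2]`

Start with the ring of five atoms in which the bonds change: N8, N4, N6, C5 and C2, read around the ring. You can pick it out of the reaction as drawn: `CS(=O)(=O)[N:8]=[N+:4]=[N-:6].NC(=O)[CH:5]=[CH2:2]>>CS(=O)(=O)[N:8]1[N:4]=[N:6][C@@H:5](C(N)=O)[CH2:2]1`. The step drawn here, read from left to right, is a 1,3-dipolar cycloaddition of an azide to an alkene. Partner A is `CS(=O)(=O)[N:8]=[N+:4]=[N-:6]`, which bears N4, N6 and N8, and partner B is `[CH2:2]=[CH:5]C(N)=O`, which bears C2 and C5.

Now, what has to happen? Two bonds form, N8-C2 and N6-C5, and both are new bonds of the ring. C2-C5 drops to a single bond, and N8-N4 drops to a single bond as well. What sits on these atoms? N8 carries the sulfonyl group, C5 carries the amide group, and C2 is a methylene end. In the drawing N4 bears a formal plus charge and N6 a formal minus charge, and the product has neither. You now have three questions to take to the transition state. How long are the new bonds there? What has become of the old ones? Which partner gives electrons?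

Take the lengths. The optimised structure has lengths of 2.05 Å for N8-C2 and 2.25 Å for N6-C5 at the transition state. For comparison, the path ends with an N8-C2 distance of 1.47 Å at the product end of the path and an N6-C5 distance of 1.50 Å.

Next, the bond orders. The bond orders are of Wiberg's kind, in the IAO basis and the charges are IAO charges, at B3LYP-D3(BJ)/def2-SVP. Of the forming bonds, N8-C2 has covered 40% of the way to its product bond order at the transition state, and N6-C5 has covered 33% of the way to its product bond order. At the same point you find N8-N4 with a bond order of 1.38, C2-C5 with a bond order of 1.51 and N4-N6 with a bond order of 2.15. Where does this put the saddle point? The saddle point is early, and the two forming bonds have made 36% of their change in bond order on average at the transition state.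

And the electrons? Partner B has given up 0.04 e of charge at the transition state, and partner A has taken up 0.04 e of charge at the transition state.

Is there an intermediate on the way? The path runs in one stage, and the saddle point has a single imaginary frequency of 394i cm-1.

Now for the energies. Here the level is PBE0-D3(BJ)/def2-TZVP//B3LYP-D3(BJ)/def2-SVP in the gas phase, energies are told in free energy (harmonic, 1 M) and a barrier is measured from the complex of the two partners, save where something else is named. How high is the climb? The calculation gives a 22.3 kcal/mol barrier at PBE0-D3(BJ)/def2-TZVP//B3LYP-D3(BJ)/def2-SVP in the gas phase, in free energy (harmonic, 1 M), above the complex of the two partners. And where does the step end? It ends with a reaction energy of -16.5 kcal/mol at PBE0-D3(BJ)/def2-TZVP//B3LYP-D3(BJ)/def2-SVP in the gas phase, in free energy (harmonic, 1 M), between the minima at the two ends of the path.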